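Look at the structures before anything else: `FC(F)(F)/[CH:7]=[CH:2]/[CH:1]=[CH2:6].Fc1cccc(C[CH:8]=[O:5])c1>>Fc1cccc(C[C@H:8]2[C@@H:7](C(F)(F)F)[CH:2]=[CH:1][CH2:6][O:5]2)c1`. C7 bears the trifluoromethyl group, C2 and C1 carry hydrogen alone, and C6 is a bare methylene end. On the other partner, C8 is the aldehyde carbon, O5 is its oxygen, and a methylene group links C8 to the fluorophenyl ring.

Which bonds must change? C7-C8 forms and C6-O5 forms, closing a six-membered ring. C2-C1 rises to a double bond. C7-C2 and C1-C6 each drop to a single bond, and C8-O5 drops to a single bond as well. The step drawn here, read from left to right, is a hetero-Diels-Alder reaction of a diene with a heterodienophile.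

What would you predict from the drawing alone? The forecaster reasoned that the trifluoromethyl group would drain electron density from the diene. It judged the aldehyde a poor match, since the fluorophenyl ring stood one methylene away and out of conjugation. The forecaster concluded that the substituents would work against an easy reaction. The forecaster thought the strong carbonyl pi bond and the trifluoromethyl group on the new ring would keep the energy released in check. It still expected a step clearly downhill.

So how high is the barrier? Before the first number, one convention: unless the sentence names something else, read every energy as electronic energy at ωB97M-V/def2-TZVP on geometries from B3LYP-D3(BJ)/def2-SVP in the gas phase and every barrier as measured from the separated molecules. For this saddle point the calculation arrives at a barrier of 22.7 kcal/mol above the separated molecules, in electronic energy at ωB97M-V/def2-TZVP//B3LYP-D3(BJ)/def2-SVP in the gas phase. The blind forecast of 31.0 kcal/mol for the barrier in electronic energy above the separated molecules at ωB97M-V/def2-TZVP//B3LYP-D3(BJ)/def2-SVP in the gas phase lies 8.3 kcal/mol over the calculated value.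

But where does the count begin? The two partners also form a complex, a minimum of its own at the reactant end of the path. Start there and you get a barrier of 28.7 kcal/mol above the complex of the two partners, in electronic energy at ωB97M-V/def2-TZVP//B3LYP-D3(BJ)/def2-SVP in the gas phase. How far apart do the two starting points lie? Counted from the complex of the two partners the barrier in electronic energy at B3LYP-D3(BJ)/def2-SVP in the gas phase is 9.4 kcal/mol higher than counted from the separated molecules. One caution: in a basis of this size each partner borrows the other's basis functions once the two are close, which lowers the complex and the transition state by a few kcal/mol against the separated molecules (basis-set superposition).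

Now hold the structures fixed and change the method alone. What does each level give? With the saddle point and the minima on both sides kept as optimised at B3LYP-D3(BJ)/def2-SVP, the barrier in electronic energy above the separated molecules in the gas phase comes to 15.0 kcal/mol at B3LYP-D3(BJ)/def2-SVP, 20.6 kcal/mol at M06-2X/6-311+G(d,p), 22.8 kcal/mol at M06-2X/def2-TZVP, 24.7 kcal/mol at ωB97X-D/def2-TZVP and 22.7 kcal/mol at ωB97M-V/def2-TZVP. Take the shifts one at a time. Set against B3LYP-D3(BJ)/def2-SVP, M06-2X/6-311+G(d,p)//B3LYP-D3(BJ)/def2-SVP raises the barrier, counted from the separated molecules, by 5.6 kcal/mol; both barriers are in electronic energy in the gas phase. For the larger basis, set against B3LYP-D3(BJ)/def2-SVP, M06-2X/def2-TZVP//B3LYP-D3(BJ)/def2-SVP raises the barrier, counted from the separated molecules, by 7.8 kcal/mol; both barriers are in electronic energy in the gas phase. And for the last of the three, set against B3LYP-D3(BJ)/def2-SVP, ωB97X-D/def2-TZVP//B3LYP-D3(BJ)/def2-SVP raises the barrier, counted from the separated molecules, by 9.7 kcal/mol; both barriers are in electronic energy in the gas phase.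

What about the surrounding medium? Take acetonitrile: going from the gas phase to a conductor-like polarizable continuum model of acetonitrile at B3LYP-D3(BJ)/def2-SVP, in electronic energy, raises the barrier, counted from the separated molecules, by 2.7 kcal/mol, and going from the gas phase to the SMD (solvation model based on density) continuum model of acetonitrile at B3LYP-D3(BJ)/def2-SVP, in electronic energy, raises the barrier, counted from the separated molecules, by 2.7 kcal/mol. Toluene comes next: going from the gas phase to a conductor-like polarizable continuum model of toluene at B3LYP-D3(BJ)/def2-SVP, in electronic energy, raises the barrier, counted from the separated molecules, by 1.5 kcal/mol, and going from the gas phase to the SMD (solvation model based on density) continuum model of toluene at B3LYP-D3(BJ)/def2-SVP, in electronic energy, raises the barrier, counted from the separated molecules, by 2.2 kcal/mol.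

Where does the step lead? It comes with a -26.7 kcal/mol reaction energy between the separate, relaxed molecules of the two sides, in electronic energy at ωB97M-V/def2-TZVP//B3LYP-D3(BJ)/def2-SVP in the gas phase. The blind forecast of -16.0 kcal/mol for the reaction energy in electronic energy between the separate, relaxed molecules of the two sides at ωB97M-V/def2-TZVP//B3LYP-D3(BJ)/def2-SVP in the gas phase lies 10.7 kcal/mol over the calculated value. The path itself has a -17.0 kcal/mol reaction energy between the minima at the two ends of the path, in electronic energy at ωB97M-V/def2-TZVP//B3LYP-D3(BJ)/def2-SVP in the gas phase. You also have a -15.3 kcal/mol reaction energy between the minima at the two ends of the path, in electronic energy at B3LYP-D3(BJ)/def2-SVP in the gas phase.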